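`C[CH2:5][S:9][S@:3](c1cccc(C(F)(F)F)c1)=[O:4]`

Look for H5-O4, H5-C5 and S9-S3 in `C[CH2:5][S:9][S@:3](c1cccc(C(F)(F)F)c1)=[O:4]>>C[CH:5]=[S:9].FC(F)(F)c1cccc([S:3][OH:4])c1`: those are the bonds you have to make and break. As drawn, from left to right, this step is a syn elimination of a thiosulfinate over five centres, giving a thiocarbonyl compound and a sulfenic acid.

What do you have on the left? One molecule, `C[CH2:5][S:9][S@@:3](=[O:4])c1cccc(C(F)(F)F)c1`, with two sulfur atoms joined to each other. S9 carries an ethyl group, whose methylene carbon is C5, and H5 is one of the two hydrogens on C5. S3 is the other sulfur: it is a stereocentre as drawn, with O4 doubly bonded to it, and it bears a phenyl ring with a trifluoromethyl group in the meta position.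

And on the right? There are two molecules. `C[CH:5]=[S:9]` is thioacetaldehyde, built from C5 and S9, with the methyl group still on C5. `[OH:4][S:3]c1cccc(C(F)(F)F)c1` is the sulfenic acid, built from S3 and O4 with the same aryl group on S3.

Where does each change put the atoms? H5-O4 is the new bond, and it makes the hydroxyl group of the acid. With H5-C5 gone, C5 has one hydrogen left. S9-S3 is the link between the two halves of the drawing, and when it breaks they are separate molecules. C5-S9 rises to a double bond. What happens at S3? Its bond to oxygen is drawn double on the left and single on the right, and S3 has two neighbours on the right, O4 and the ring carbon, with no stereocentre marked.

Each reaction energy is the difference between the separate, relaxed molecules of the two sides: what the product side has, less what the reactant side has; throughout this class one molecule becomes two; the level is B3LYP-D3(BJ)/def2-SVP in the gas phase, for geometries and harmonic frequencies too; 298.15 K, every species an ideal gas at 1 atm; the entropy term means minus the temperature times the entropy of the product side less that of the reactant side, so lost entropy shows as a plus. This step's reaction energy is 13.7 kcal/mol in electronic energy and -0.3 kcal/mol in free energy: a correction of -14.0 kcal/mol. One molecule ends as two, so vibration has turned into free motion: the entropy term alone comes to -11.7 kcal/mol; the remaining -2.3 kcal/mol of the correction comes from zero-point energy and thermal enthalpy. Whatever the class, over 8,900 computed steps in which one molecule becomes two, the largest with 27 non-hydrogen atoms, the corrections have -15.2 kcal/mol as their median, and four in five of them lie from -17.1 kcal/mol to -13.4 kcal/mol; for a step whose class is not counted, that gives the rule by the count of molecules: electronic reaction energy less 15.2 kcal/mol, margin 1.9 kcal/mol. The margin is too narrow for some kinds of splitting, though, which take off about 18 kcal/mol. The 96 steps counted for this class have their median correction at -14.2 kcal/mol, and four in five of the corrections lie between -15.5 kcal/mol and -13.5 kcal/mol; the step told here stands inside that range. To estimate the reaction energy in free energy of a further step of this class, take 14.2 kcal/mol off its electronic reaction energy and allow a margin of 1.3 kcal/mol (how far that range reaches from its median: at least four in five of the counted steps stay within that margin); the two margins come from how far the corrections scatter; the error of the level itself is in neither. Worked on this step, the rule by the count of molecules gives -1.5 kcal/mol; the calculation has -0.3 kcal/mol; the two lie 1.2 kcal/mol apart, inside the count's margin of 1.9 kcal/mol. By the class's median, 13.7 kcal/mol less 14.2 kcal/mol, the estimate for this step is -0.5 kcal/mol: a gap of 0.2 kcal/mol to the computed -0.3 kcal/mol, inside the class's margin of 1.3 kcal/mol; of the two the class's rule lands nearer. A basis as small as def2-SVP describes oxidised sulfur poorly. This step's electronic reaction energy is better taken from ωB97M-V/def2-TZVP, which on the same geometries gives +19.6 kcal/mol. In free energy that makes +5.6 kcal/mol, which is uphill, not downhill.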